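`c1ccc([N+:5](=[CH2:8])[O-:1])cc1.C[C:6]#[C:3]C>>C[C:6]1=[C:3](C)[O:1][N:5](c2ccccc2)[CH2:8]1`

`C1CC1[N+:5](=[CH2:8])[O-:1].C[C:6]#[C:3]C>>C[C:6]1=[C:3](C)[O:1][N:5](C2CC2)[CH2:8]1`

Read from left to right, both reactions drawn here are of one class: each is a 1,3-dipolar cycloaddition of a nitrone to an alkyne.

Common to both reactions is the alkyne `C[C:6]#[C:3]C`, with a methyl group on each of its triple-bonded carbons, C6 and C3. Common too is the nitrone unit: a methylene carbon, C8, doubly bonded to N5, which carries a formal positive charge and a single bond to O1, which carries a formal negative charge. In the phenyl member and the cyclopropyl member alike, two bonds form: C8-C6 joins the methylene end of the nitrone to the alkyne, and O1-C3 joins the nitrone oxygen to the alkyne's remaining carbon. In the same step, C8-N5 drops to a single bond and C6-C3 drops to a double bond. The one group that differs stands on N5: a phenyl ring in the phenyl member, a cyclopropyl ring in the cyclopropyl member, each attached through one ring carbon. It therefore sits directly on a reacting atom, one that forms no new bond and is bonded to both C8 and O1. The phenyl member gives `C[C:6]1=[C:3](C)[O:1][N:5](c2ccccc2)[CH2:8]1`, the cyclopropyl member `C[C:6]1=[C:3](C)[O:1][N:5](C2CC2)[CH2:8]1`: each product has a ring of five atoms, O1, N5, C8, C6 and C3, and carries no formal charges.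

The zero of both barriers is the separated molecules; no lower barrier is named where the two lie within 1.0 kcal/mol; the kind of energy and the medium stay the same throughout: electronic energy, in the gas phase; no structure is optimised anew for either level: the geometries are those of B3LYP-D3(BJ)/def2-SVP.

At B3LYP-D3(BJ)/def2-SVP, the phenyl member has a barrier of 7.4 kcal/mol and the cyclopropyl member one of 11.7 kcal/mol; the phenyl member's is the lower by 4.3 kcal/mol.

The phenyl member comes to a barrier of 11.5 kcal/mol at B3LYP-D3(BJ)/def2-TZVP, the cyclopropyl member to one of 15.8 kcal/mol; between the two lies a gap of 4.3 kcal/mol, the phenyl member being the lower.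

Set against B3LYP-D3(BJ)/def2-SVP, B3LYP-D3(BJ)/def2-TZVP moves the phenyl member's barrier by +4.1 kcal/mol and the cyclopropyl member's by +4.1 kcal/mol; the gap, the cyclopropyl member's barrier less the phenyl member's, stays at +4.3 kcal/mol: unchanged to the tenth.

Over 334 counted pairs, made of 339 reactions of this class, a gap moves by 0.4 kcal/mol in the median where a barrier moves by 4.8 kcal/mol (sizes alone), and by 0.9 kcal/mol or less in eight pairs of ten; of the 224 pairs whose gap is called at B3LYP-D3(BJ)/def2-SVP, the order at B3LYP-D3(BJ)/def2-TZVP is the same in 201, the reverse in none and too close to call in 23; this pair is one of those counted.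

For a further pair of this class, the gap at B3LYP-D3(BJ)/def2-SVP carries over to B3LYP-D3(BJ)/def2-TZVP as it is, within 0.9 kcal/mol in eight cases of ten; against a gap's 0.4 kcal/mol, a barrier's own median move is 4.8 kcal/mol: twice as much or more; these numbers leave aside how near either level comes to the truth.

With 0.0 kcal/mol, the move of this pair's gap lies within the allowance of 0.9 kcal/mol; the phenyl member has the lower barrier at B3LYP-D3(BJ)/def2-SVP and at B3LYP-D3(BJ)/def2-TZVP alike: the order holds.

How often such an estimate holds was counted on some computed cases of the class; for further cases it may hold less often.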